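A: Start with what sits on the reacting atoms in `COC(=O)c1ccc([CH2:7][C:1](=[O:9])[N-:8][Cl:6])cc1`. The nitrogen N8 bears the formal negative charge and carries the chlorine Cl6. On its other side N8 is bonded to the carbonyl carbon C1, with O9 as the carbonyl oxygen. C1 is also bonded to the methylene carbon C7, and C7 carries the aryl group.

B: And what happens to that skeleton?

A: The step as drawn is `COC(=O)c1ccc([CH2:7][C:1](=[O:9])[N-:8][Cl:6])cc1>>COC(=O)c1ccc([CH2:7][N:8]=[C:1]=[O:9])cc1.[Cl-:6]`. C7-N8 forms, C7-C1 breaks and N8-Cl6 breaks, so the methylene carbon moves from C1 to N8 and chloride leaves. C1-N8 rises to a double bond. The organic product is the isocyanate `COC(=O)c1ccc(CN=C=O)cc1`. All six members make this same change at the same labelled atoms.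

B: Where do the members differ?

A: Only in the group on C7. The substituents stand on the aryl ring and are bonded to none of the labelled atoms. In `N#Cc1ccc([CH2:7][C:1](=[O:9])[N-:8][Cl:6])cc1` the cyano group stands para to the ring carbon that bears C7. Three members have a para group bonded through carbon: 4-(methoxycarbonyl)phenyl, 4-cyanophenyl and 4-(trifluoromethyl)phenyl. Two have a para halogen: 4-bromophenyl and 4-chlorophenyl. The 3,5-difluorophenyl member, `O=C(Cc1cc(F)cc(F)c1)[N-]Cl`, has two fluorines, both meta to that ring carbon, and hydrogen at its para position.

B: What did the forecaster make of these structures before any calculation?

A: The forecaster reasoned that C7 would bridge C1 and N8 and would be electron-poor at the transition state. It expected that stabilising positive character at C7 would lower the barrier. It also expected that draining electron density from the ring would raise the barrier.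

B: What order should come out of that?

A: The forecaster thought that the two halogens would be the mildest groups. It expected the 4-chlorophenyl member to sit slightly below the 4-bromophenyl member. The smaller halogen should donate a little more effectively into the ring. The ester group should come next as a moderate group. The trifluoromethyl group should stand after it as a stronger inductive group. The two meta fluorines should pull strongly and put the 3,5-difluorophenyl member near the top. The cyano group should give the highest barrier of all six as the strongest acceptor.

B: How high do the six barriers come out?

A: Energies are given in electronic energy at ωB97M-V/def2-TZVP//B3LYP-D3(BJ)/ma-def2-SVP (with p functions on hydrogen) in a conductor-like polarizable continuum model of water, unless something else is named, and a barrier is counted from the reactant at its lowest located minimum; the geometries were optimised in that medium too.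

B: Then the sequence.

A: The blind forecast that the barriers would rise in the order the 4-chlorophenyl member, the 4-bromophenyl member, the 4-(methoxycarbonyl)phenyl member, the 4-(trifluoromethyl)phenyl member, the 3,5-difluorophenyl member and the 4-cyanophenyl member stays open: the calculation does not settle it: in rising order of the barrier in electronic energy above the reactant at its lowest located minimum at ωB97M-V/def2-TZVP//B3LYP-D3(BJ)/ma-def2-SVP (with p functions on hydrogen) in a conductor-like polarizable continuum model of water: the 4-chlorophenyl member, 21.7 kcal/mol, and the 4-bromophenyl member, 21.8 kcal/mol, and the 4-(methoxycarbonyl)phenyl member, 22.1 kcal/mol, and the 4-(trifluoromethyl)phenyl member, 22.2 kcal/mol, and the 3,5-difluorophenyl member, 22.5 kcal/mol, and the 4-cyanophenyl member, 22.5 kcal/mol, about the same.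

B: How wide is the series?

A: The calculation finds a range of 0.8 kcal/mol between the lowest and the highest value of the barrier in electronic energy above the reactant at its lowest located minimum at ωB97M-V/def2-TZVP//B3LYP-D3(BJ)/ma-def2-SVP (with p functions on hydrogen) in a conductor-like polarizable continuum model of water in the series.

B: Now the reaction energies, member by member.

A: In rising order of the reaction energy in electronic energy between the separate, relaxed molecules of the two sides at ωB97M-V/def2-TZVP//B3LYP-D3(BJ)/ma-def2-SVP (with p functions on hydrogen) in a conductor-like polarizable continuum model of water: the 4-chlorophenyl member, -32.5 kcal/mol, and the 4-bromophenyl member, -32.4 kcal/mol, and the 4-(trifluoromethyl)phenyl member, -32.1 kcal/mol, and the 4-(methoxycarbonyl)phenyl member, -32.0 kcal/mol, and the 3,5-difluorophenyl member, -31.7 kcal/mol, and the 4-cyanophenyl member, -31.6 kcal/mol, about the same.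

B: Let us go to the saddle points. What quantities can we compare there?

A: Distances, progress of the bonds and how evenly they change. By bond order is meant the Wiberg bond order in the IAO basis, at B3LYP-D3(BJ)/ma-def2-SVP (with p functions on hydrogen). Distances come first. The optimised structures show lengths of 2.13 Å for C7-N8 and 1.76 Å for C7-C1 and 2.44 Å for N8-Cl6 at the transition state of the 4-chlorophenyl member, and lengths of 2.13 Å for C7-N8 and 1.76 Å for C7-C1 and 2.44 Å for N8-Cl6 at the transition state of the 4-bromophenyl member. Next stand lengths of 2.12 Å for C7-N8 and 1.76 Å for C7-C1 and 2.44 Å for N8-Cl6 at the transition state of the 4-(methoxycarbonyl)phenyl member, and lengths of 2.11 Å for C7-N8 and 1.76 Å for C7-C1 and 2.44 Å for N8-Cl6 at the transition state of the 4-(trifluoromethyl)phenyl member. Then come lengths of 2.11 Å for C7-N8 and 1.77 Å for C7-C1 and 2.44 Å for N8-Cl6 at the transition state of the 3,5-difluorophenyl member, and lengths of 2.11 Å for C7-N8 and 1.77 Å for C7-C1 and 2.44 Å for N8-Cl6 at the transition state of the 4-cyanophenyl member.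

B: How far have the three bonds come at those points?

A: On average the three forming and breaking bonds stand at 43% of their change in bond order at the transition state of the 4-chlorophenyl member, and on average the three forming and breaking bonds stand at 44% of their change in bond order at the transition state of the 4-cyanophenyl member.

B: How evenly do they change?

A: The calculation arrives at a synchronicity of 0.74 at the transition state of the 4-chlorophenyl member and a synchronicity of 0.74 at the transition state of the 4-bromophenyl member, next to a synchronicity of 0.75 at the transition state of the 4-cyanophenyl member.

B: Which of the three bonds has moved on the most?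

A: At the transition state of the 4-cyanophenyl member, C7-N8 is less advanced than N8-Cl6, and at the transition state of the 4-cyanophenyl member, C7-C1 is less advanced than N8-Cl6. The other halogen-free picture to set beside it is the ester group's saddle point: N8-Cl6 is further along than C7-N8 at the transition state of the 4-(methoxycarbonyl)phenyl member, and at the transition state of the 4-(methoxycarbonyl)phenyl member, C7-C1 is less advanced than N8-Cl6. For a para halogen, at the transition state of the 4-chlorophenyl member, C7-N8 is less advanced than N8-Cl6, and N8-Cl6 is further along than C7-C1 at the transition state of the 4-chlorophenyl member.

B: And where on the path does the saddle point stand?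

A: The transition state is central in all six members.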